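`C[N+:5](=[CH2:8])[CH2-:3].CO[CH:2]=[CH2:4]>>CO[C@H:2]1[CH2:3][N:5](C)[CH2:8][CH2:4]1`

`C/[N+:5]([CH2-:3])=[CH:8]/C.CO[CH:2]=[CH2:4]>>CO[C@@H:2]1[CH2:3][N:5](C)[C@@H:8](C)[CH2:4]1`

As drawn, from left to right, either reaction is a 1,3-dipolar cycloaddition of an azomethine ylide to an alkene.

Same in both the hydrogen member and the methyl member: the alkene is methyl vinyl ether, with the methoxy group on C2 and C4 as the bare methylene end. The dipole has a methyl group and the formal plus charge on N5, and C3 is a methylene end holding the formal minus charge. Two bonds form in each reaction: C8-C4 and C3-C2. No bond breaks as drawn. C8-N5 drops to a single bond. C4-C2 drops to a single bond. The one change is the group on C8: hydrogen in the hydrogen member, methyl in the methyl member. That group sits directly on a reacting atom, the dipole end that forms the new bond to C4. Each product is a pyrrolidine, a five-membered ring of C2, C3, N5, C8 and C4, with methoxy on C2 and methyl on N5. The methyl member's product also has a methyl group on C8.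

One set of geometries, from B3LYP-D3(BJ)/def2-SVP, serves both levels; no lower barrier is named where the two lie within 1.0 kcal/mol; either member's barrier starts from the separated molecules; the barriers are given in electronic energy, in the gas phase.

For the hydrogen member the barrier at M06-2X/def2-TZVP is 2.9 kcal/mol, for the methyl member it is 5.8 kcal/mol; the hydrogen member's is the lower by 2.9 kcal/mol.

At ωB97M-V/def2-TZVP, the hydrogen member has a barrier of 2.8 kcal/mol and the methyl member one of 5.5 kcal/mol; between the two lies a gap of 2.7 kcal/mol, the hydrogen member being the lower.

From M06-2X/def2-TZVP to ωB97M-V/def2-TZVP the hydrogen member's barrier moves by -0.1 kcal/mol and the methyl member's by -0.3 kcal/mol; with its sign, as the methyl member's barrier less the hydrogen member's, the gap reads +2.9 kcal/mol and then +2.7 kcal/mol: a move of 0.2 kcal/mol.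

Taking the counted pairs of the class together, 128 pairs of 141 reactions, 0.2 kcal/mol is the median size of a barrier's move and 0.2 kcal/mol that of a gap's; eight of ten gaps move by 0.4 kcal/mol or less; of the 89 pairs whose gap is called at M06-2X/def2-TZVP, the order at ωB97M-V/def2-TZVP is the same in 85, the reverse in none and too close to call in 4; the count takes in this pair too.

If a further pair of this class is in question, the gap at ωB97M-V/def2-TZVP is usually found within 0.4 kcal/mol of the gap at M06-2X/def2-TZVP; a barrier by itself moves by 0.2 kcal/mol in the median, no further than a gap (0.2 kcal/mol); none of these numbers says how accurate either level is.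

Here the gap moves by 0.2 kcal/mol, which is within the allowance of 0.4 kcal/mol; and the order stands: the lower barrier is the hydrogen member's at M06-2X/def2-TZVP and at ωB97M-V/def2-TZVP.

How often such an estimate holds was counted on some computed cases of the class; for further cases it may hold less often.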